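The bonds to make and break in `CC(C)C[C:5](=[O:1])[SiH3:4]>>CC(C)C[C:5][O:1][SiH3:4]` both belong to silicon: Si4-O1 forms and Si4-C5 breaks, which carries the silicon across from C5 to its neighbour O1. The starting molecule is a carbonyl compound with silicon attached directly to the carbonyl carbon. C5 carries a double bond to O1, the silicon Si4 and a methylene group. That methylene leads on to a carbon bearing one hydrogen and two methyl groups, making an isobutyl group on C5. Si4 bears three hydrogens, and C5 is the one carbon on it. In the reactant, O1 is bonded to C5 alone. The product is a carbene with a silyl ether oxygen: O1 now stands between C5 and Si4, and C5-O1 drops to a single bond. C5 has just the methylene group and O1 as neighbours, with no hydrogen on it.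

The numbers of 48 reactions of our own computing, each, as drawn, a 1,2-shift of silicon from carbon to oxygen in an acylsilane, stand together on a card (a summary in numbers, counted over reactions of one class) of this reaction's class; these reactions all start from an acylsilane with three hydrogens or three methyl groups on silicon, or an acetylsilane with two hydrogens and a carbon group on silicon. The level is ωB97M-V/def2-TZVP//B3LYP-D3(BJ)/def2-SVP in the gas phase, the energies are electronic, and a barrier counts from the minimum at the reactant end of the path. The barriers on the card centre on a median of 29.3 kcal/mol and, for eight of ten, stay between 27.7 kcal/mol and 30.5 kcal/mol. How far the median of the others carries as an estimate, the members show: left out in turn and given it, they are missed by 0.9 kcal/mol on the mean; for 85% of them it lies within two kcal/mol. The estimate for this reaction is 29.3 kcal/mol: the median of the members beside it. The calculation on this reaction itself puts the barrier at 29.5 kcal/mol. Among the card's barriers this one lies inside the span that holds eight of ten. Estimate and calculation lie 0.2 kcal/mol apart, the estimate too low; on the mean the card errs by 0.9 kcal/mol, so this miss is the smaller. At the saddle point, Si4-O1 spans 1.81 Å to 1.89 Å over the card's middle eight tenths, is estimated at 1.84 Å and calculated at 1.81 Å; Si4-C5 spans 2.04 Å to 2.09 Å over the card's middle eight tenths, is estimated at 2.06 Å and calculated at 2.08 Å.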